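Here is the step as drawn, and we take our time with it: `N#Cc1ccc([C:5]#[N+:8][CH2-:4])cc1.c1coc([C:6]#[N:3])n1>>N#Cc1ccc([C:5]2=[N:8][CH2:4][N:3]=[C:6]2c2ncco2)cc1`. We begin on the left. C5 carries a benzene ring, and that ring bears a cyano group of its own, para to C5; this cyano group looks the same on both sides of the arrow. Next to C5 stands N8, with a formal positive charge and a triple bond to C5. Next to N8 stands C4, a methylene end with a formal negative charge. So the reacting chain of this molecule runs C5, N8, C4, with the aryl group at one terminus and two hydrogens at the other.

Now the second molecule. C6 carries an oxazole ring, joined through the ring carbon that lies between the ring oxygen and the ring nitrogen. N3 is the terminal atom of the cyano group, triple-bonded to C6, and it has no other substituent.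

As drawn, from left to right, this step is a 1,3-dipolar cycloaddition of a nitrile ylide to a cyano group.

Reading the right-hand side, two bonds form: C5-C6 and C4-N3. They close a new ring that holds C5, N8, C4, N3 and C6. C6-N3 drops to a double bond, and so does C5-N8. C4 stands as a methylene group between N8 and N3, the oxazole ring stays on C6, and the benzene ring stays on C5.

We fix how to read the numbers. Unless the sentence names something else, read every energy as electronic energy at B3LYP-D3(BJ)/def2-SVP in the gas phase and every barrier as measured from the complex of the two partners. Bond orders are Wiberg bond orders in the IAO basis.

With the new ring in view, we turn to the top of the path. Where does the transition state lie? 37% of the stretch of the path in which the bonds change lies before the transition state. The atoms to watch at that spot are the pair C5 and C6 and the pair C4 and N3. The point at 37% of the stretch of the path in which the bonds change has an electronic energy at B3LYP-D3(BJ)/def2-SVP in the gas phase of 9.6 kcal/mol above the complex of the two partners, with 2.22 Å for C5-C6 (bond order 0.27), 2.41 Å for C4-N3 (0.21).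

How high is the climb? The calculation gives a barrier of 9.6 kcal/mol at B3LYP-D3(BJ)/def2-SVP in the gas phase, in electronic energy, above the complex of the two partners, with a barrier of 9.9 kcal/mol at ωB97M-V/def2-TZVP//B3LYP-D3(BJ)/def2-SVP in the gas phase, in electronic energy, above the complex of the two partners beside it.

How far have the two forming bonds come at the transition state? At the transition state the two forming bonds stand, on average, at 23% of their change in bond order; under 40% counts as early and over 60% as late, so it is early; the per cent of the stretch measures something else, the place on the way. The path has a single stage.

Along the path, C5-C6 and C4-N3 remain the bonds to read. The point at 97% of the stretch of the path in which the bonds change has an electronic energy at B3LYP-D3(BJ)/def2-SVP in the gas phase of 43.2 kcal/mol below the complex of the two partners, with 1.60 Å for C5-C6 (bond order 0.96), 1.57 Å for C4-N3 (0.95).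

The path goes on beyond the point at 97% of that stretch: the energy there is still 12.2 kcal/mol above the minimum at the product end of the path. For the step the calculation finds a -55.4 kcal/mol reaction energy at B3LYP-D3(BJ)/def2-SVP in the gas phase, in electronic energy, between the minima at the two ends of the path.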